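`[CH:5]#[CH:9].CO[B:1](OC)[Cl:3]`

Boron B1 carries two methoxy groups and the chlorine Cl3. The other partner is acetylene, with only a hydrogen on each of C5 and C9. The reaction as drawn is `[CH:5]#[CH:9].CO[B:1](OC)[Cl:3]>>CO[B:1](OC)/[CH:5]=[CH:9]\[Cl:3]`. The new bonds are C5-B1 and C9-Cl3, and B1-Cl3 breaks. In the drawn product, B1 on C5 and Cl3 on C9 stand on the same side of the double bond between the two carbons. As drawn, from left to right, this step is a haloboration of an alkyne, boron and the halogen adding to one side over four centres.

The forecaster reasoned that the lone pairs on the two methoxy oxygens would donate into the empty p orbital on B1. That donation should leave boron a poor electrophile, so the first contact with the alkyne would be weak. The forecaster argued that both partners would have to distort considerably to reach the transition state. B1-Cl3 should also be less polarized and less willing to give up chloride. Acetylene would offer C9 no substituent to carry positive charge, and no solvent would be there to help separate charge. The forecaster concluded that all of this would push the barrier up.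

Boron's contact with C5 should come ahead of the rest, so C5-B1 would begin to form before B1-Cl3 stretched in earnest. The chlorine would then swing over to C9. The forecaster reasoned that a poor electrophile would keep the offset between these motions moderate. It expected a single stage with no hidden intermediate. The transition state should lie central on the path.

Bond orders are Wiberg bond orders in the IAO basis. Barriers are counted from the complex of the two partners; unless something else is named they are given in electronic energy, in the gas phase, at B3LYP-D3(BJ)/def2-SVP. In the calculation, the atoms to watch are B1, C5 and Cl3: at 25% of the stretch of the path in which the bonds change the electronic energy at B3LYP-D3(BJ)/def2-SVP in the gas phase is 28.3 kcal/mol above the complex of the two partners, with C5-B1 at 2.00 Å (bond order 0.28), C9-Cl3 at 2.61 Å (0.05), B1-Cl3 at 1.94 Å (0.81).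

Where does the transition state lie? The transition state comes at 40% of the stretch of the path in which the bonds change. On the position of that saddle point, the blind forecast that the transition state would be central holds: the three forming and breaking bonds have made 40% of their change in bond order at the transition state, on average: by that measure (under 40% early, over 60% late) it is central; where it lies on the way, in per cent of the stretch, is another measure.

How high does it stand? The calculation gives a 36.9 kcal/mol barrier in electronic energy above the complex of the two partners at ωB97M-V/def2-TZVP//B3LYP-D3(BJ)/def2-SVP in the gas phase. Beside it stands a 33.7 kcal/mol barrier in electronic energy above the complex of the two partners at B3LYP-D3(BJ)/def2-SVP in the gas phase. The blind forecast of 37.0 kcal/mol for the barrier in electronic energy above the complex of the two partners at B3LYP-D3(BJ)/def2-SVP in the gas phase lies 3.3 kcal/mol over the calculated value. As for the shape of the path, the blind forecast that the path would run in one stage holds: the path has a single stage.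

Do the bonds change together or one after the other? The forecast that C5-B1 would change before B1-Cl3 along the path has the numbers leaning for it: they put C5-B1 ahead, though not by enough on every measure for a firm call. Bond by bond, C5-B1 is half changed at 38% of the stretch of the path in which the bonds change, B1-Cl3 is half changed at 46% of that stretch, and C9-Cl3 is half changed at 53% of that stretch.

Now to C9 and Cl3: at 50% of the stretch of the path in which the bonds change the electronic energy at B3LYP-D3(BJ)/def2-SVP in the gas phase is 31.3 kcal/mol above the complex of the two partners, with C5-B1 at 1.69 Å (bond order 0.67), C9-Cl3 at 2.37 Å (0.45), B1-Cl3 at 2.17 Å (0.48).

The point at 50% of that stretch is not the path's end: its energy stands 46.8 kcal/mol above the minimum at the product end of the path. Over the whole path the calculation finds a reaction energy of -15.5 kcal/mol in electronic energy between the minima at the two ends of the path at B3LYP-D3(BJ)/def2-SVP in the gas phase.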